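`C/[N+:6]([O-:3])=[CH:7]/c1cccs1.COB(OC)[C:5]#[CH:1]`

Five atoms make up the ring I have to watch: C7, N6, O3, C5 and C1. I write the reaction down and read it from there.

`C/[N+:6]([O-:3])=[CH:7]/c1cccs1.COB(OC)[C:5]#[CH:1]>>COB(OC)[C:5]1=[CH:1][C@H:7](c2cccs2)[N:6](C)[O:3]1`

The step drawn here, read from left to right, is a 1,3-dipolar cycloaddition of a nitrone to an alkyne.

I take the left side atom by atom. N6 carries a methyl group and the positive charge. O3 sits on N6 and carries the negative charge. C7 is double bonded to N6 and carries the thiophene ring and one hydrogen. In the other partner, C5 and C1 share a triple bond. C5 carries boron with its two methoxy groups. C1 carries one hydrogen.

Now the right side. I find a five-membered ring, and I walk round it: O3, N6, C7, C1, C5, and back to O3. Two bonds form: C7-C1 and O3-C5. Boron stands on the ring carbon bonded to O3, and the thiophene ring stands on the ring carbon bonded to N6. C7-N6 drops to a single bond. C1-C5 is a triple bond on the left and a double bond on the right. The methyl group, the thiophene ring and the boron group keep their bonds. That settles the bookkeeping, and I commit to it.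

Three things stay open for me: the order of the two new bonds, the place of the transition state, and the height of the climb. I fix my terms now. Unless something else is named, an energy here is an electronic energy at B3LYP-D3(BJ)/def2-SVP in the gas phase, and a barrier is counted from the complex of the two partners. Charges are IAO charges and bond orders are Wiberg bond orders in the IAO basis.

I look at two pairs of atoms: C7 with C1, and O3 with C5. At 3% of the stretch of the path in which the bonds change the electronic energy at B3LYP-D3(BJ)/def2-SVP in the gas phase is 10.4 kcal/mol above the complex of the two partners, with C7-C1 at 2.50 Å (bond order 0.08), O3-C5 at 2.54 Å (0.05).

Do the two new bonds change together or one after the other? Along the path O3-C5 lags behind C7-C1. I want that in numbers. C7-C1 is half changed at 33% of the stretch of the path in which the bonds change. O3-C5 is half changed at 55% of that stretch. Along the path the bonds change in one stage.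

Where does the transition state lie? The transition state lies at 32% of the stretch of the path in which the bonds change. How far have the bond changes come there? Judged by how far the bond changes have come at the transition state, 36% on average (under 40% early, over 60% late), the transition state is early; the per cent of the stretch says where it lies on the way, which is another measure.

How high is the transition state? The climb comes out as a barrier of 21.6 kcal/mol in electronic energy above the complex of the two partners at B3LYP-D3(BJ)/def2-SVP in the gas phase. Beside it I set a barrier of 23.9 kcal/mol in electronic energy above the complex of the two partners at ωB97M-V/def2-TZVP//B3LYP-D3(BJ)/def2-SVP in the gas phase.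

I return to C7-C1 and O3-C5 at the top of that climb. At 32% of the stretch of the path in which the bonds change the electronic energy at B3LYP-D3(BJ)/def2-SVP in the gas phase is 21.6 kcal/mol above the complex of the two partners, with C7-C1 at 1.96 Å (bond order 0.47), O3-C5 at 2.30 Å (0.26).

At 32% of that stretch the path is not yet at its end: the energy there lies 43.7 kcal/mol above the minimum at the product end of the path. The calculation gives a reaction energy in electronic energy between the minima at the two ends of the path at B3LYP-D3(BJ)/def2-SVP in the gas phase that comes to -22.1 kcal/mol.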